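In `Br[C:7]#[N+:9][O-:1].C[C:4](C)=[N:6]C(F)(F)F>>C[C:4]1(C)[O:1][N:9]=[C:7](Br)[N:6]1C(F)(F)F`, two bonds have to be made, C7-N6 and O1-C4, while the triple bond C7-N9 becomes a double bond and the double bond N6-C4 drops to a single bond. The step drawn here, read from left to right, is a 1,3-dipolar cycloaddition of a nitrile oxide to an imine. The nitrile oxide `[O-:1][N+:9]#[C:7]Br` carries a bromine atom on C7, a formal positive charge on N9 and a formal negative charge on O1. The imine `C[C:4](C)=[N:6]C(F)(F)F` has two methyl groups on C4 and a trifluoromethyl group on N6. At the saddle point the reacting atoms form a ring of five atoms. The product `C[C:4]1(C)[O:1][N:9]=[C:7](Br)[N:6]1C(F)(F)F` contains a new five-membered ring and has no formal charges: O1 links N9 to C4, C4 bears O1, N6 and the two methyl groups, C7 bears bromine, N6 and a double bond to N9, and N6 bears C4, C7 and the trifluoromethyl group. Electronic energies in the gas phase, barriers from the separated molecules; both levels on geometries from B3LYP-D3(BJ)/def2-SVP. From M06-2X/def2-TZVP to ωB97M-V/def2-TZVP this step's barrier goes from 12.6 kcal/mol to 9.3 kcal/mol: by -3.3 kcal/mol. Among the 72 steps of its class computed alike the median move is -2.6 kcal/mol; between -3.3 kcal/mol and -1.7 kcal/mol lie eight of ten: this step lies at the lower edge of that span. For a next step of this class computed alike, add the class's median to its barrier at M06-2X/def2-TZVP and allow 0.9 kcal/mol either way for the barrier at ωB97M-V/def2-TZVP: the sum lay that near in eight of ten or more of the steps counted. With nothing added this step's barriers at M06-2X/def2-TZVP and at ωB97M-V/def2-TZVP lie 3.3 kcal/mol apart; adding the median gives 10.0 kcal/mol and leaves 0.7 kcal/mol: within the allowance. This step is one of the 72 steps counted.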